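I begin where the forecaster began. The forecaster pictured one cyclic rearrangement, with the reacting atoms joined in a ring. I keep that thought and go to the drawing.

The reactant is `CC(=O)N[C:2]#[C:7][CH2:3][O:1][CH:4]=[CH2:5]`. I trace the chain. C5 and C4 are the vinyl group. O1 is the ether oxygen. C3 is the methylene group. C7 and C2 are the triple bond, and C2 bears the acetamido nitrogen. The product is `CC(=O)N[C:2]([CH2:5][CH:4]=[O:1])=[C:7]=[CH2:3]`. I compare the two. C5-C2 forms. O1-C3 breaks. C4-O1 rises to a double bond, so an aldehyde appears. C3-C7 rises to a double bond. C5-C4 drops to a single bond. C7-C2 drops to a double bond, so C7 ends up as the middle carbon of an allene. That is the bookkeeping. I commit to it.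

Now the forecaster's chain of thought. The forecaster reasoned that the ether oxygen pushes density onto C5. It reasoned that the nitrogen lone pair polarizes the triple bond and leaves C2 the positive end. A rich C5 would then meet a poor C2. The forecaster argued that this pairing should make the climb easier than in the parent ether without the nitrogen. It expected energy to be released, since a strong carbonyl group would form and the nitrogen would conjugate with the allene. The forecaster concluded that the saddle point should be central. For the geometry, the forecaster pictured both partial bonds as stretched. It thought that the developing carbonyl group would ease the breaking and that the polarization would assist the making. The carbon-carbon gap was expected to be the longer of the two distances.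

I leave that there and turn to the optimised saddle point. Its reacting atoms form a ring of six atoms. I look at the new carbon-carbon contact and find C5-C2 at 2.16 Å at the transition state. The forecast of 2.25 Å for C5-C2 is 0.09 Å longer than the calculated value and counts as a hit. At the far end of the path the same contact has settled, with C5-C2 at 1.52 Å at the product end of the path.

Next the ether bond. I start it from O1-C3 at 1.42 Å at the reactant end of the path. In the saddle-point structure I read O1-C3 at 1.80 Å at the transition state. On this distance, the forecast of 1.95 Å for O1-C3 is 0.15 Å longer than the calculated value and counts as a hit.

How far have the bonds come? One convention is needed: by bond order is meant the Wiberg bond order in the IAO basis, by charge the IAO charge, at B3LYP-D3(BJ)/def2-SVP. The two partial bonds show a C5-C2 bond order of 0.35 at the transition state and an O1-C3 bond order of 0.51. In terms of progress, C5-C2 has made 35% of its change in bond order. Likewise, O1-C3 has made 46% of its change in bond order. I take the mean as well: on average the two forming and breaking bonds stand at 40% of their change in bond order. The other four ring bonds come next. I note a C4-O1 bond order of 1.36 and a C3-C7 bond order of 1.40. I note also a C5-C4 bond order of 1.49 and a C7-C2 bond order of 2.23. The calculation assigns a synchronicity of 0.87 at the transition state. Along the path the bonds change in one stage. Where does the saddle point sit on the path? The blind forecast that the transition state would be central holds: the transition state is central.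

Now the energies. I fix the convention: the level is ωB97M-V/def2-TZVP//B3LYP-D3(BJ)/def2-SVP in the gas phase and the energies are given in free energy (harmonic, 1 M), unless something else is named; a barrier is counted from the minimum at the reactant end of the path. For the overall balance I write down a -20.5 kcal/mol reaction energy in free energy (harmonic, 1 M) between the minima at the two ends of the path at ωB97M-V/def2-TZVP//B3LYP-D3(BJ)/def2-SVP in the gas phase. What does a surrounding medium do to the climb? For acetonitrile, going from the gas phase to the SMD (solvation model based on density) continuum model of acetonitrile at B3LYP-D3(BJ)/def2-SVP, in electronic energy, moves the barrier, counted from the minimum at the reactant end of the path, by 0.3 kcal/mol, which counts as about the same. For toluene, going from the gas phase to the SMD (solvation model based on density) continuum model of toluene at B3LYP-D3(BJ)/def2-SVP, in electronic energy, moves the barrier, counted from the minimum at the reactant end of the path, by 0.2 kcal/mol, which counts as about the same. Then the method. One single-point calculation on the same geometries has a barrier in free energy (harmonic, 1 M) above the minimum at the reactant end of the path at B3LYP-D3(BJ)/6-31G(d)//B3LYP-D3(BJ)/def2-SVP in the gas phase that comes to 23.6 kcal/mol. The geometry level itself has a barrier in free energy (harmonic, 1 M) above the minimum at the reactant end of the path at B3LYP-D3(BJ)/def2-SVP in the gas phase that comes to 26.2 kcal/mol. The climb that I keep is a barrier in free energy (harmonic, 1 M) above the minimum at the reactant end of the path at ωB97M-V/def2-TZVP//B3LYP-D3(BJ)/def2-SVP in the gas phase that comes to 30.4 kcal/mol. The blind forecast of 26.0 kcal/mol for the barrier in free energy (harmonic, 1 M) above the minimum at the reactant end of the path at ωB97M-V/def2-TZVP//B3LYP-D3(BJ)/def2-SVP in the gas phase lies 4.4 kcal/mol under the calculated value.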